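The groups around the reacting atoms can be read straight from the drawing: `C[C@@]1(S(C)(=O)=O)C[C@H:5]2[C:1](=O)[O:7][C@@H:3]1[CH:8]=[CH:9]2>>O=[C:1]=[O:7].C[C@@]1(S(C)(=O)=O)C[CH:5]=[CH:9][CH:8]=[CH:3]1`. As drawn, from left to right, this step is a retro-Diels-Alder loss of carbon dioxide from the bicyclic adduct of a 2-pyrone and an alkene. The left side is a single molecule with two bridgehead carbons, C3 and C5, each bearing one hydrogen. C3 carries the ring oxygen O7 of an ester bridge, and C5 carries that bridge's carbonyl carbon C1, whose second oxygen is a carbonyl oxygen outside the ring. A second bridge between the bridgeheads is the double bond C8-C9, with C8 on C3 and C9 on C5. The third bridge has two carbons: beside C3 stands a carbon bearing a methyl group and a methylsulfonyl group, and beside C5 stands a methylene group. The right side is two molecules. One is carbon dioxide, built from C1, O7 and the carbonyl oxygen. The other is a six-membered carbon ring with two double bonds in a row, and it carries the methyl and methylsulfonyl groups. Two bonds break: C5-C1 and C3-O7. In the ring, C5-C9 rises to a double bond, C8-C3 rises to a double bond, and C9-C8 drops to a single bond. In carbon dioxide, O7-C1 rises to a double bond.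

Throughout this class one molecule becomes two; a single level serves throughout, B3LYP-D3(BJ)/def2-SVP in the gas phase, for geometries and harmonic frequencies too; the two reaction energies told here are taken between the separate, relaxed molecules of the two sides, as the product side's energy less the reactant side's. In electronic energy the reaction energy is -7.9 kcal/mol, with zero-point energy -11.6 kcal/mol: this step's correction comes to -3.7 kcal/mol. Splitting one molecule into two turns some vibrations into free motion; each vibration holds zero-point energy even at absolute zero, and the product side carries less of that energy. Over 8,144 computed steps of every class in which one molecule becomes two (up to 24 non-hydrogen atoms), the median correction is -3.8 kcal/mol, four in five from -5.0 kcal/mol to -2.4 kcal/mol; for any such step of a class not counted here: take 3.8 kcal/mol off its electronic reaction energy; margin 1.4 kcal/mol. Within the class, over 384 counted steps, the correction has its median at -3.6 kcal/mol; -3.8 kcal/mol to -3.1 kcal/mol holds four of five; this step's own correction lies inside that range. On a further step of the class the estimate of the reaction energy with zero-point energy is its electronic reaction energy less 3.6 kcal/mol, give or take 0.5 kcal/mol, that range's farthest reach from its median; both margins are on the correction between the two kinds of energy, neither on the level's own error. On this step, by the count of molecules alone, -7.9 kcal/mol less 3.8 kcal/mol gives -11.7 kcal/mol, 0.1 kcal/mol from the computed -11.6 kcal/mol: inside the count's margin of 1.4 kcal/mol. Worked with the class's median, -7.9 kcal/mol less 3.6 kcal/mol comes to -11.5 kcal/mol, 0.1 kcal/mol from the computed -11.6 kcal/mol, inside the class's margin of 0.5 kcal/mol; of the two rules neither lands nearer.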